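Question: for the intramolecular double hydrogen transfer `[H]/[N:2]=[CH:5]/C(=O)C[CH:7](C)[NH2:8]>>[H]/[N:8]=[C:7](\C)CC(=O)[CH2:5][NH2:2]`, how high is the barrier, where on the path does the saddle point lie, and how long are the two bonds of H8 there?

The forecaster could see the two drawn structures, the list of bonds that change, and the level and medium that were asked for. No energy, no length and no bond order from the calculation was before it. What the structures say is plain enough. In the reactant `[H]/[N:2]=[CH:5]/C(=O)C[CH:7](C)[NH2:8]` an aldimine, N2 doubly bonded to C5, stands beside the ketone group. Past the methylene group sits C7, which bears a methyl group, H7 and the amine nitrogen N8. In the product `[H]/[N:8]=[C:7](\C)CC(=O)[CH2:5][NH2:2]` the roles are exchanged. C5-H7 forms and N2-H8 forms, while C7-H7 breaks and N8-H8 breaks. C7-N8 rises to a double bond, and C5-N2 drops to a single bond. The reacting atoms C5, N2, H8, N8, C7 and H7 make up a ring of six atoms at the transition state.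

The forecaster pictured a hydride-like move of H7 with a proton-like move of H8, both through one cyclic transition state. It reasoned that the short carbon bridge between C7 and C5 would force a bent path on H7. It thought that the chain would also have to bring N8 and N2 within reach for H8. In the forecaster's view the ketone group would lend the transition state no real help. The forecaster argued that cutting a bond from a saturated carbon to hydrogen along with a bond from nitrogen to hydrogen, with nothing to steady any charge, should be costly, so it expected a high barrier. The forecaster judged the two isomers to be close in stability, one having the more substituted imine and the other the conjugated one, so it expected a central transition state. From that the two distances of H8 should come out stretched and roughly equal, and the forecaster thought the forming one would be slightly the longer.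

Now the answer of the calculation, geometry to begin with. The path search finds that the path runs in one stage, and the saddle point has a single imaginary frequency of 1130i cm-1. H8 starts on the amine, with N8-H8 measuring 1.02 Å at the reactant end of the path. The optimised saddle point has N8-H8 measuring 1.13 Å at the transition state. On this breaking bond, the forecast of 1.27 Å for N8-H8 is 0.14 Å longer than the calculated value and counts as a hit. Across the ring, the same structure shows N2-H8 measuring 1.51 Å. The forecast of 1.31 Å for N2-H8 is 0.20 Å shorter than the calculated value. The two distances of H8, forecast to be roughly equal, thus differ by more than the forecaster expected. For H7, the corresponding distances are C7-H7 measuring 1.58 Å and C5-H7 measuring 1.32 Å.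

How far has each bond come? A word on the measures used: the bond orders are of Wiberg's kind, in the IAO basis and the charges are IAO charges, at B3LYP-D3(BJ)/def2-SVP. For the bonds of H7, C7-H7 stands at 65% of its change in bond order at the transition state, and C5-H7 stands at 60% of its change in bond order. For the bonds of H8, N8-H8 stands at 30% of its change in bond order, and N2-H8 stands at 28% of its change in bond order. The two carbon-nitrogen bonds appear as C7-N8 with a bond order of 1.36 and C5-N2 with a bond order of 1.37. Over the whole set, on average the four forming and breaking bonds stand at 46% of their change in bond order. As to the place of the saddle point on the path, the blind forecast that the transition state would be central holds: the saddle point is central.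

The energies come next, under one convention: barriers are counted from the minimum at the reactant end of the path; unless something else is named they are given in electronic energy, in the gas phase, at ωB97M-V/def2-TZVP//B3LYP-D3(BJ)/def2-SVP. Between the two isomers the calculation finds a reaction energy in electronic energy between the minima at the two ends of the path at ωB97M-V/def2-TZVP//B3LYP-D3(BJ)/def2-SVP in the gas phase that comes to -7.2 kcal/mol. At this level, and for these minima, the two isomers lie further apart in stability than the forecaster judged. The climb itself comes out as a 46.9 kcal/mol barrier in electronic energy above the minimum at the reactant end of the path at ωB97M-V/def2-TZVP//B3LYP-D3(BJ)/def2-SVP in the gas phase. For the height, the blind forecast of 43.0 kcal/mol for the barrier in electronic energy above the minimum at the reactant end of the path at ωB97M-V/def2-TZVP//B3LYP-D3(BJ)/def2-SVP in the gas phase lies 3.9 kcal/mol under the calculated value.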